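`C1CC(C[S@H+:6][SiH2-:2])C1`

Student: How far does the barrier of this hydrogen shift differ from one level of theory to another?

Tutor: Start with the atoms. Sulfur S6 carries a methylene group that leads to a four-membered carbon ring, and it also carries the silicon Si2 and the hydrogen H6. S6 bears a formal positive charge, while Si2, with two hydrogens of its own, bears a formal negative one. Here is the step as drawn: `C1CC(C[S@H+:6][SiH2-:2])C1>>C1CC(C[S:6][SiH3:2])C1`. Reading across, the S6-H6 bond breaks, the Si2-H6 bond forms, and both formal charges are gone on the right.

As drawn, from left to right, this step is a shift of a hydrogen from sulfur to silicon in the Lewis adduct of a silylene with a single thiol molecule, the second half of the insertion into the S-H bond, computed in the gas phase.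

That leaves two questions for the calculation. How high is the saddle point that H6 has to pass, and where does the product lie against the reactant? Your own question comes on top: how far do those numbers differ between levels? The saddle point and the minima on both sides were optimised at B3LYP-D3(BJ)/def2-SVP, and every other level here is a single point on those geometries.

Unless something else is named, barriers are counted from the reactant at its lowest located minimum and given in electronic energy, in the gas phase, at B3LYP-D3(BJ)/def2-SVP. The answer on the home ground is a barrier of 16.2 kcal/mol above the reactant at its lowest located minimum, in electronic energy at B3LYP-D3(BJ)/def2-SVP in the gas phase. For the whole step, the calculation has a reaction energy of -42.4 kcal/mol between the reactant and the product, each at its lowest located minimum, in electronic energy at B3LYP-D3(BJ)/def2-SVP in the gas phase.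

Now change the basis set alone. On those geometries the calculation yields a barrier of 18.6 kcal/mol above the reactant at its lowest located minimum, in electronic energy at B3LYP-D3(BJ)/6-31G(d)//B3LYP-D3(BJ)/def2-SVP in the gas phase. The step as a whole comes to a reaction energy of -43.6 kcal/mol between the reactant and the product, each at its lowest located minimum, in electronic energy at B3LYP-D3(BJ)/6-31G(d)//B3LYP-D3(BJ)/def2-SVP in the gas phase. Set against B3LYP-D3(BJ)/def2-SVP, B3LYP-D3(BJ)/6-31G(d)//B3LYP-D3(BJ)/def2-SVP raises the barrier, counted from the reactant at its lowest located minimum, by 2.4 kcal/mol; both barriers are in electronic energy in the gas phase.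

Next, change the functional and keep that basis set. Here we find a barrier of 19.7 kcal/mol above the reactant at its lowest located minimum, in electronic energy at M06-2X/6-31G(d)//B3LYP-D3(BJ)/def2-SVP in the gas phase. For the whole step there is a reaction energy of -45.4 kcal/mol between the reactant and the product, each at its lowest located minimum, in electronic energy at M06-2X/6-31G(d)//B3LYP-D3(BJ)/def2-SVP in the gas phase. Set against B3LYP-D3(BJ)/def2-SVP, M06-2X/6-31G(d)//B3LYP-D3(BJ)/def2-SVP raises the barrier, counted from the reactant at its lowest located minimum, by 3.5 kcal/mol; both barriers are in electronic energy in the gas phase.

What happens with that functional on another basis set? On the same geometries there is a barrier of 17.8 kcal/mol above the reactant at its lowest located minimum, in electronic energy at M06-2X/6-311+G(d,p)//B3LYP-D3(BJ)/def2-SVP in the gas phase. Between the two ends of the step stands a reaction energy of -44.3 kcal/mol between the reactant and the product, each at its lowest located minimum, in electronic energy at M06-2X/6-311+G(d,p)//B3LYP-D3(BJ)/def2-SVP in the gas phase. Set against B3LYP-D3(BJ)/def2-SVP, M06-2X/6-311+G(d,p)//B3LYP-D3(BJ)/def2-SVP raises the barrier, counted from the reactant at its lowest located minimum, by 1.6 kcal/mol; both barriers are in electronic energy in the gas phase.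

The last one to look at is another functional with a basis set of its own. On those geometries we now have a barrier of 18.7 kcal/mol above the reactant at its lowest located minimum, in electronic energy at ωB97X-D/def2-TZVP//B3LYP-D3(BJ)/def2-SVP in the gas phase. For the whole step, we have a reaction energy of -45.5 kcal/mol between the reactant and the product, each at its lowest located minimum, in electronic energy at ωB97X-D/def2-TZVP//B3LYP-D3(BJ)/def2-SVP in the gas phase. Set against B3LYP-D3(BJ)/def2-SVP, ωB97X-D/def2-TZVP//B3LYP-D3(BJ)/def2-SVP raises the barrier, counted from the reactant at its lowest located minimum, by 2.5 kcal/mol; both barriers are in electronic energy in the gas phase.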